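`C[CH:1]=[C:2]=O.C=[C:4]=[C:6]=O`

Student: How high is the barrier when these two cumulenes close to a four-membered ring, and what does the transition state look like?

Tutor: Let us start with somebody who saw only the drawn structures and had to commit before any number was available. The forecaster thought of a ring closure between two cumulenes in which the two new bonds would not form at the same rate. The forecaster reasoned that C1 would be the nucleophilic end of its molecule, helped by the methyl group next to it. It mistook C4, which is in fact the nucleophilic carbon of its ketene unit, for a natural acceptor, since it is flanked by two double bonds. C1-C4 was therefore expected to be the tighter of the two contacts at the transition state. The forecaster argued that C2 and C6 would both be electrophilic on their own, so that C2-C6 should stay long until charge had been pushed toward oxygen. For the height of the climb, the forecaster judged that joining two carbonyl carbons would be an unfavourable pairing and that the methyl group would add some cost. It thought that the other cumulene would be an eager partner, and it guessed the barrier from that balance. With the cumulenes partly bent, the forecaster pictured a transition state that would be central.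

Before the calculation, let us fix the names: partner A is `C[CH:1]=[C:2]=O`, which bears C1 and C2, and partner B is `C=[C:4]=[C:6]=O`, which bears C4 and C6. As drawn, C1-C4 forms and C2-C6 forms, and the product `C=C1C(=O)C(=O)C1C` carries two neighbouring carbonyl groups, a methyl group and a methylene group outside the ring. At the transition state the reacting atoms form a ring of four atoms.

Take the geometry of that saddle point, one contact at a time. The optimised structure has a C1-C4 distance of 2.49 Å at the transition state. On this distance, the forecast of 2.10 Å for C1-C4 came out 0.39 Å too short. The other contact joins the two carbonyl carbons, and there the structure shows a C2-C6 distance of 1.73 Å. The forecast of 2.55 Å for C2-C6 came out 0.82 Å too long.

How far have the two bonds come? A word on terms: by bond order is meant the Wiberg bond order in the IAO basis, by charge the IAO charge, at B3LYP-D3(BJ)/def2-SVP. Counted that way, C1-C4 has covered 28% of the way to its product bond order at the transition state, while C2-C6 has covered 66% of the way to its product bond order. Over the pair, the two forming bonds have made 47% of their change in bond order on average. As for where the saddle point lies on the path, the blind forecast that the transition state would be central holds: the transition state is central.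

Now your question about the height. The convention is this: what follows is electronic energy at ωB97M-V/def2-TZVP on geometries from B3LYP-D3(BJ)/def2-SVP in the gas phase wherever nothing else is named, with each barrier counted from the separated molecules. On the geometry level itself, splitting the climb into its parts, the 19.6 kcal/mol of electronic energy to distort partner A, the 23.8 kcal/mol of electronic energy to distort partner B and the electronic interaction energy of -14.2 kcal/mol between them add up to the barrier of 29.2 kcal/mol in electronic energy above the separated molecules at B3LYP-D3(BJ)/def2-SVP in the gas phase. The refined energy yields a barrier of 33.6 kcal/mol in electronic energy above the separated molecules at ωB97M-V/def2-TZVP//B3LYP-D3(BJ)/def2-SVP in the gas phase. Against that number, the blind forecast of 22.0 kcal/mol for the barrier in electronic energy above the separated molecules at ωB97M-V/def2-TZVP//B3LYP-D3(BJ)/def2-SVP in the gas phase came out 11.6 kcal/mol too low.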